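`C/[N+:9]([CH2-:7])=[CH:4]\[C:2](C)=O.CO[C:5]#[C:1]C>>CO[C:5]1=[C:1](C)[CH2:7][N:9](C)[C@H:4]1[C:2](C)=O` and `C/[N+:9]([CH2-:7])=[CH:4]\[C:2](C)=O.CC[C:5]#[C:1]C>>CC[C:5]1=[C:1](C)[CH2:7][N:9](C)[C@@H:4]1[C:2](C)=O`.

As drawn, from left to right, either reaction is a 1,3-dipolar cycloaddition of an azomethine ylide to an alkyne.

One change separates the two: the group on C5 of the alkyne is methoxy in the methoxy member and ethyl in the ethyl member. The ylide partner is the same molecule in both members: N9 carries a formal plus charge and a methyl group, and it is double-bonded to C4 and single-bonded to C7, the methylene end with the formal minus charge. C4 carries one hydrogen and an acetyl group, attached through its carbonyl carbon C2. The alkyne partner has a triple bond between C5 and C1, and C1 carries a methyl group in both members. Two bonds form, C4-C5 and C7-C1, and no bond breaks as drawn. C5-C1, triple in the alkyne, is a double bond in the product, and N9-C4, double in the ylide, becomes a single bond. The varied group sits directly on C5, an atom that gains a bond. Each product is a five-membered ring holding one nitrogen. The ring runs N9, C4, C5, C1, C7; N9 is neutral there and keeps its methyl group, C4 keeps the acetyl group, and the ring double bond joins C5, with the methoxy or ethyl group, to C1.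

The energies at both levels rest on the geometries optimised at B3LYP-D3(BJ)/def2-SVP; gaps of 1.0 kcal/mol or less are left uncalled; for either member a barrier is the height above the separated molecules; every barrier below is an electronic energy in the gas phase.

At B3LYP-D3(BJ)/def2-SVP, the methoxy member has a barrier of 2.6 kcal/mol and the ethyl member one of 4.3 kcal/mol: the two lie 1.7 kcal/mol apart, and the methoxy member has the lower barrier.

For the methoxy member the barrier at B3LYP-D3(BJ)/def2-TZVP is 6.1 kcal/mol, for the ethyl member it is 7.3 kcal/mol: the methoxy member has the lower barrier, by 1.2 kcal/mol.

Going from B3LYP-D3(BJ)/def2-SVP to B3LYP-D3(BJ)/def2-TZVP, the barrier of the methoxy member moves by +3.5 kcal/mol, that of the ethyl member by +3.0 kcal/mol; with its sign, as the ethyl member's barrier less the methoxy member's, the gap reads +1.7 kcal/mol and then +1.2 kcal/mol: a move of 0.5 kcal/mol.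

Across 32 counted pairs of 41 reactions in this class, the median size of a barrier's move is 3.1 kcal/mol, that of a gap's move 0.2 kcal/mol; 0.4 kcal/mol or less is the move of eight gaps in ten; of the 16 pairs with a called gap at B3LYP-D3(BJ)/def2-SVP the order is the same at B3LYP-D3(BJ)/def2-TZVP for 16, the other way round for none and too close to call for none; this pair is among those counted.

Turning to a further pair of the class, what the gap is at B3LYP-D3(BJ)/def2-SVP serves as the estimate at B3LYP-D3(BJ)/def2-TZVP, and eight of ten stay within 0.4 kcal/mol of that; the barriers themselves move at least twice as far: 3.1 kcal/mol in the median against 0.2 kcal/mol; these numbers are on the change of level alone, not on how true either level is.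

With 0.5 kcal/mol, the move of this pair's gap lies beyond the allowance of 0.4 kcal/mol; the pair's order holds: the methoxy member has the lower barrier at B3LYP-D3(BJ)/def2-SVP and at B3LYP-D3(BJ)/def2-TZVP.

How often such an estimate holds was counted on some computed cases of the class; for further cases it may hold less often.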